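Two structures, side by side: `Nc1ncnc2c([C@H]3[C@H](O)[C@H](O)[C@@H](CSc4ccc(Cl)cc4)[N@@+:1]3([CH2:5][CH:4]=[CH2:9])[O-:7])c[nH]c12>>c1c(SC[C@@H]2[C@H]([C@H]([C@H](c3c4ncnc(c4[nH]c3)N)[N:1]2[O:7][CH2:9][CH:4]=[CH2:5])O)O)ccc(c1)Cl`.

The forecaster thought first of an allyl group shifting from nitrogen to oxygen in one concerted act. In the reactant N1 carries a positive formal charge and O7 a negative one, and C5 is bonded to N1. In the product O7 is bonded to both N1 and C9, and the double bond joins C4 and C5.

How high should the barrier be? The forecaster reasoned that neutralising the charge-separated nitrogen-oxygen unit would favour an early transition state. It also reasoned that a strong carbon-oxygen bond would replace a weak bond to cationic nitrogen. Both effects should keep the barrier down. Something should hold it up, though. The forecaster mistakenly supposed that in the gas phase a nearby ring hydroxyl group or the pyrrole-type hydrogen should hold the reactant oxygen, but both hydroxyls are trans to that oxygen and the N-H is out of its reach. On that premise the contact should weaken as charge drains from the oxygen, and the forecaster concluded that the barrier would be raised by it.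

How long should the changing bonds be at the transition state? The forecaster reasoned that the bond to cationic nitrogen is weak, so it expected C5-N1 to stretch appreciably. The allyl fragment should take on delocalised character there. C9-O7 should be long in an early transition state, but the tight cyclic array should limit how far apart the atoms can be.

Now to the calculation. The drawing shows a [2,3]-sigmatropic shift of an N-allyl amine oxide. The neural network potential OrbMol v2 yielded the energies and coordinates. The scale is gas-phase electronic energy, from the reactant-side minimum. The calculation arrives at a barrier that comes to 23.0 kcal/mol. The blind guess of 17.0 kcal/mol for the barrier turned out 6.0 kcal/mol too low. The path was followed from one initial conformer.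

And the product? The step carries a reaction energy of -9.0 kcal/mol from the first minimum to the last.

What do the bonds look like at the saddle point? The bond orders are of Wiberg's kind, from GFN2-xTB. The forming and breaking bonds appear as C9-O7 with a bond order of 0.39 at the saddle and C5-N1 with a bond order of 0.34. Within the allyl unit the calculation shows C4-C5 with a bond order of 1.49 and C9-C4 with a bond order of 1.45.

That leaves the lengths, and the breaking bond comes up now. The optimised structures show C5-N1 measuring 1.52 Å in the path's first minimum and a C5-N1 distance of 2.06 Å at the saddle. The forecast of 1.98 Å for C5-N1 ended up 0.08 Å too short.

Then the forming bond. The computed geometries have C9-O7 at 1.43 Å at the product end and a C9-O7 distance of 2.00 Å at the transition state. The guess of 2.10 Å for C9-O7 proved 0.10 Å too long. The potential aims to copy ωB97M-V with def2-TZVPD. To match DFT on steps of this kind, the energy of the saddle point was lowered by three tenths of a kcal/mol.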